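All the forecaster could see was the drawing of the step, the bonds that change, the level and the medium; it could see no number from the calculation. The step as drawn is `CC(=O)[CH2:1][C@@H:4](C(F)(F)F)[O:7][C:2](C)=[O:8]>>CC(=O)/[CH:1]=[CH:4]\C(F)(F)F.C[C:2](=[O:7])[OH:8]`. The step drawn here, read from left to right, is an ester pyrolysis (syn elimination of an acid from a carboxylic or carbonic ester).

On the drawing, C1 is the methylene carbon next to the ketone carbonyl, and it carries H1. C4 is its neighbour, with the trifluoromethyl group and the ester oxygen O7 on it. O7 is joined to the ester carbon C2, whose carbonyl oxygen is O8. So O8 has to reach H1 across a ring of six atoms: H1, C1, C4, O7, C2 and O8. The bond H1-O8 forms, H1-C1 breaks and C4-O7 breaks. In the drawn products C1-C4 rises to a double bond, O7-C2 rises to a double bond and C2-O8 drops to a single bond. One product is the unsaturated ketone, and the other is acetic acid.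

The forecaster reasoned that the ketone next to C1 would make H1 easier to remove. It reasoned that the new double bond would benefit from conjugation with that ketone. The forecaster argued that the trifluoromethyl group on C4 would resist positive charge on that carbon as C4-O7 stretched. It expected that group to take back part of what the ketone offered. The forecaster concluded that the barrier should sit somewhat below that of a plain alkyl ester. It expected H1-C1 and C4-O7 each to be clearly stretched at the transition state. It guessed a central position on the path, neither like the reactant nor like the products.

Now the calculation. The path studied is s-cis, with the oxygen of the ketone carbonyl on C1 on the same side of its bond to C1 as the forming double bond C1-C4. The path runs in one stage, through a saddle point with a single imaginary frequency of 594i cm-1. Of the stretching of the three forming and breaking bonds in the imaginary mode, H1-C1 makes up 58%.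

Start with the hydrogen on C1: the calculation has H1-C1 measuring 1.10 Å at the reactant end of the path and H1-C1 measuring 1.64 Å at the transition state. The forecast of 1.40 Å for H1-C1 is 0.24 Å shorter than the calculated value. The ester oxygen on C4 comes next, with C4-O7 measuring 1.42 Å at the reactant end of the path and C4-O7 measuring 1.72 Å at the transition state. The forecast of 1.95 Å for C4-O7 is 0.23 Å longer than the calculated value. On the receiving side, O8 comes in with H1-O8 measuring 1.07 Å, set beside H1-O8 measuring 0.97 Å at the product end of the path. Around C1-C4 the optimised structure has an angle H1-C1-C4-O7 of -24° at the transition state.

What a chemist pays for this step is the height of the climb. Unless something else is named, an energy here is an electronic energy at ωB97M-V/def2-TZVP on geometries from B3LYP-D3(BJ)/def2-SVP in the gas phase and a barrier is counted from the minimum at the reactant end of the path. The calculation gives a barrier that comes to 48.0 kcal/mol above the minimum at the reactant end of the path, in electronic energy at ωB97M-V/def2-TZVP//B3LYP-D3(BJ)/def2-SVP in the gas phase. The blind forecast of 40.0 kcal/mol for the barrier in electronic energy above the minimum at the reactant end of the path at ωB97M-V/def2-TZVP//B3LYP-D3(BJ)/def2-SVP in the gas phase lies 8.0 kcal/mol under the calculated value. Across the whole step there is a reaction energy of 17.4 kcal/mol between the minima at the two ends of the path, in electronic energy at ωB97M-V/def2-TZVP//B3LYP-D3(BJ)/def2-SVP in the gas phase.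

Back to the saddle point and its bonds. The charges are IAO charges and the bond orders are of Wiberg's kind, in the IAO basis, at B3LYP-D3(BJ)/def2-SVP. The bond order of C4-O7 at the transition state, 0.55, is larger than that of H1-C1, 0.21. The bond that forms to H1 stands at a bond order of 0.60 for H1-O8 at the transition state. In the rest of the ring the structure shows a bond order of 1.26 for C1-C4, a bond order of 1.42 for O7-C2 and a bond order of 1.35 for C2-O8.

How far has each bond come? H1-O8 stands at 72% of its change in bond order, and H1-C1 stands at 77% of its change in bond order. On the ester side, C4-O7 stands at 41% of its change in bond order. The three forming and breaking bonds have made 64% of their change in bond order on average, and the structure comes with a synchronicity of 0.82 at the transition state. The blind forecast that the transition state would be central does not hold: the saddle point is late.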